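When a new ring is on offer, I start with what sits on each reacting atom, and here is the step as drawn: `[CH:5]#[N+:3][S-:8].C[C:6](c1cccs1)=[O:2]>>C[C@:6]1(c2cccs2)[CH:5]=[N:3][S:8][O:2]1`. In the left partner, C5 carries one hydrogen and is triple-bonded to N3, which bears the positive formal charge, while S8 at the far end bears the negative one. In the ketone, C6 carries a methyl group and a thiophene ring, and O2 is the carbonyl oxygen on it. Two bonds form, C5-C6 and S8-O2. C6-O2 drops to a single bond, and C5-N3 is drawn triple on the left and double on the right. The drawn product has a five-membered ring, with the methyl group and the thiophene ring both on one ring carbon.

The step drawn here, read from left to right, is a 1,3-dipolar cycloaddition of a nitrile sulfide to a carbonyl group. This way round is one of two ways in which these two partners could add; calculation alone does not settle which way such partners take in an experiment.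

I want plain answers on this step. How high is the barrier to joining these two partners? Does the step release energy overall? And how far do those numbers differ from one level to another?

The saddle point and the minima on both sides were optimised at B3LYP-D3(BJ)/def2-SVP, and every other level here is a single point on those structures. The setting, unless another is named: electronic energy, B3LYP-D3(BJ)/def2-SVP, the gas phase, with a barrier measured from the separated molecules. The climb to the saddle point comes out as a 17.2 kcal/mol barrier above the separated molecules, in electronic energy at B3LYP-D3(BJ)/def2-SVP in the gas phase. For the whole step, from the two partners to the ring, the calculation has a -9.8 kcal/mol reaction energy between the separate, relaxed molecules of the two sides, in electronic energy at B3LYP-D3(BJ)/def2-SVP in the gas phase. I keep those two figures as my reference for what comes next.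

The structures stay untouched from here on, and what changes is how the energy is worked out on them. The first single point keeps the name of the method and swaps the basis set. For the climb, this gives a 19.7 kcal/mol barrier above the separated molecules, in electronic energy at B3LYP-D3(BJ)/def2-TZVP//B3LYP-D3(BJ)/def2-SVP in the gas phase. For the whole step, the same single points give a -11.0 kcal/mol reaction energy between the separate, relaxed molecules of the two sides, in electronic energy at B3LYP-D3(BJ)/def2-TZVP//B3LYP-D3(BJ)/def2-SVP in the gas phase. Set against my reference, in electronic energy in the gas phase, the change from B3LYP-D3(BJ)/def2-SVP to B3LYP-D3(BJ)/def2-TZVP//B3LYP-D3(BJ)/def2-SVP raises the barrier, counted from the separated molecules, by 2.5 kcal/mol.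

One more level remains, again on the same structures. Here the climb stands at a 24.7 kcal/mol barrier above the separated molecules, in electronic energy at B3LYP/6-31G(d)//B3LYP-D3(BJ)/def2-SVP in the gas phase. The whole step comes to a -4.2 kcal/mol reaction energy between the separate, relaxed molecules of the two sides, in electronic energy at B3LYP/6-31G(d)//B3LYP-D3(BJ)/def2-SVP in the gas phase. Against the same reference, in electronic energy in the gas phase, the change from B3LYP-D3(BJ)/def2-SVP to B3LYP/6-31G(d)//B3LYP-D3(BJ)/def2-SVP raises the barrier, counted from the separated molecules, by 7.5 kcal/mol. Outside that comparison, for steps of this kind the more reliable ωB97M-V/def2-TZVP puts the reaction energy about 11 kcal/mol lower than B3LYP-D3(BJ)/def2-TZVP does, which would make it about -22 kcal/mol for this step. ωB97M-V/def2-TZVP also gives this step a barrier of 21.5 kcal/mol, though there it is not clearly the better level.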